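Look at the step as drawn, `CC(=O)[N:9]=[S@:5](c1cccnc1)[CH2:6][C:3](C)=[CH2:1]>>CC(=O)[N:9]([CH2:1][C:3](C)=[CH2:6])[S:5]c1cccnc1`: C1-N9 has to form and C6-S5 has to break. As drawn, from left to right, this step is a [2,3] rearrangement of an allyl sulfilimine to an N-allyl sulfenamide. Now follow the atoms through the drawing. The allyl unit starts out joined to sulfur through its methylene carbon C6, and it ends up joined to nitrogen through its other end, C1. C1-C3 and S5-N9 drop to single bonds, and C3-C6 rises to a double bond. S5 keeps its pyridine ring, N9 keeps its acetyl group, and sulfur and nitrogen stay joined to each other.

So what do you want to know? How high is the saddle point on the way from one structure to the other? And when somebody quotes you "the barrier", which number do they mean? One saddle point can carry several correct numbers, so you have to ask what kind of energy stands behind each of them.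

Let us fix the terms: the level is ωB97M-V/def2-TZVP//B3LYP-D3(BJ)/def2-SVP in the gas phase, the energies are given in electronic energy and a barrier is counted from the reactant at its lowest located minimum, unless something else is named. How high is the saddle point, then? The calculation gives a barrier of 22.1 kcal/mol above the reactant at its lowest located minimum, in electronic energy at ωB97M-V/def2-TZVP//B3LYP-D3(BJ)/def2-SVP in the gas phase.

Now go up the ladder of energies, one term at a time. What do you get once the zero-point vibrations enter? You arrive at a barrier of 21.2 kcal/mol above the reactant at its lowest located minimum, in electronic energy with zero-point energy at ωB97M-V/def2-TZVP//B3LYP-D3(BJ)/def2-SVP in the gas phase. And the enthalpy? The same saddle point carries a barrier of 21.0 kcal/mol above the reactant at its lowest located minimum, in enthalpy at ωB97M-V/def2-TZVP//B3LYP-D3(BJ)/def2-SVP in the gas phase. On to free energy, where you find a barrier of 21.3 kcal/mol above the reactant at its lowest located minimum, in free energy (harmonic, 1 atm) at ωB97M-V/def2-TZVP//B3LYP-D3(BJ)/def2-SVP in the gas phase. What about the low modes? Handle them differently, and you read a barrier of 21.4 kcal/mol above the reactant at its lowest located minimum, in free energy (low modes after Grimme, 1 atm) at ωB97M-V/def2-TZVP//B3LYP-D3(BJ)/def2-SVP in the gas phase.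

One switch remains, the standard state. For a dissolved species, the standard state of a free energy is a fixed reference concentration instead of a fixed gas pressure. Make that switch for the harmonic treatment, and you have a barrier of 21.3 kcal/mol above the reactant at its lowest located minimum, in free energy (harmonic, 1 M) at ωB97M-V/def2-TZVP//B3LYP-D3(BJ)/def2-SVP in the gas phase. Make it for the other treatment of the low modes, and you have a barrier of 21.4 kcal/mol above the reactant at its lowest located minimum, in free energy (low modes after Grimme, 1 M) at ωB97M-V/def2-TZVP//B3LYP-D3(BJ)/def2-SVP in the gas phase.

Where does the step lead? The path ends with a -21.4 kcal/mol reaction energy between the minima at the two ends of the path, in electronic energy at ωB97M-V/def2-TZVP//B3LYP-D3(BJ)/def2-SVP in the gas phase. The geometry level gives a -28.4 kcal/mol reaction energy between the minima at the two ends of the path, in electronic energy at B3LYP-D3(BJ)/def2-SVP in the gas phase.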